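`[CH2:1]=[NH+:3][CH2-:9].C/[CH:4]=[CH:6]\C1OCCO1`

Start with the ring of five atoms in which the bonds change: C1, N3, C9, C6 and C4. Here is the step as drawn, with those atoms labelled: `[CH2:1]=[NH+:3][CH2-:9].C/[CH:4]=[CH:6]\C1OCCO1>>C[C@H:4]1[CH2:1][NH:3][CH2:9][C@H:6]1C1OCCO1`. The step drawn here, read from left to right, is a 1,3-dipolar cycloaddition of an azomethine ylide to an alkene. Partner A is `[CH2:1]=[NH+:3][CH2-:9]`, which bears C1, N3 and C9, and partner B is `C/[CH:4]=[CH:6]\C1OCCO1`, which bears C4 and C6.

Read the drawing with me. C1 and C9 are the two carbon ends of partner A, with N3 between them. N3 carries a formal plus charge and C9 a formal minus charge. In partner B, you find the double bond between C4 and C6. C4 bears a methyl group, and C6 bears a ring with two oxygen atoms.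

Which bonds have to form? C1 must join C4, and C9 must join C6, and these two new carbon-carbon bonds close the ring. What else changes in the drawing? C1-N3 drops to a single bond. C4-C6 drops to a single bond.

Now go to the transition state. How close have the reacting carbons come? The optimised structure has lengths of 2.53 Å for C1-C4 and 2.50 Å for C9-C6 at the transition state. In the finished ring you find C1-C4 at 1.57 Å at the product end of the path and C9-C6 at 1.55 Å.

How much bonding is there at the transition state? The bond orders are of Wiberg's kind, in the IAO basis and the charges are IAO charges, at B3LYP-D3(BJ)/def2-SVP. The two forming bonds have made 23% of their change in bond order on average at the transition state, and this is an early transition state. Which of the two has come further? At the transition state, C1-C4 and C9-C6 are about equally far along. And along the whole path? Along the path C1-C4 and C9-C6 change together, and along the path the bonds change in one stage.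

Which partner gives electrons? Partner A has given up 0.14 e of charge at the transition state, and partner B has taken up 0.14 e of charge at the transition state. Turn to the frontier orbitals with the same question in mind: the gap from the HOMO of partner B to the LUMO of partner A at B3LYP-D3(BJ)/def2-SVP, 7.0 eV, is larger than the gap from the HOMO of partner A to the LUMO of partner B at B3LYP-D3(BJ)/def2-SVP, 4.5 eV.

How high is the climb to this point? Unless something else is named, barriers are counted from the complex of the two partners and given in free energy (low modes after Grimme, 1 atm), in the gas phase, at ωB97X-D/def2-SVP//B3LYP-D3(BJ)/def2-SVP. The calculation gives a barrier of 10.6 kcal/mol in free energy (low modes after Grimme, 1 atm) above the complex of the two partners at ωB97X-D/def2-SVP//B3LYP-D3(BJ)/def2-SVP in the gas phase.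

And where does the step end, once you have the ring? In the calculation, the step comes out with a reaction energy of -59.6 kcal/mol in free energy (low modes after Grimme, 1 atm) between the minima at the two ends of the path at ωB97X-D/def2-SVP//B3LYP-D3(BJ)/def2-SVP in the gas phase.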